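A: Begin with what the forecaster could see: the drawn diene `C/[CH:7]=[CH:4]/[CH2:2][CH2:9]/[CH:5]=[CH:8]/c1ccoc1`, the drawn product `C[C@@H:7]([CH:4]=[CH2:2])[C@@H:8](c1ccoc1)[CH:5]=[CH2:9]`, the list of bonds that change, and the kind of energy asked for. It saw no length, no bond order and no energy of the calculation.

B: What do the drawings alone say?

A: A chain of six carbons carries the change. C7-C8 forms between the two ends, and C2-C9 in the middle breaks. C7-C4 and C5-C8 each drop to a single bond, while C4-C2 and C9-C5 each rise to a double bond. C7 bears the methyl group and C8 bears the furyl ring. The reacting atoms form a ring of six atoms at the saddle point, in the chair shape.

B: How did the forecaster get from there to a barrier?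

A: The forecaster reasoned that the furyl ring is conjugated with the C5-C8 double bond in the diene and that this stabilisation would be lost in the product. It reasoned that this loss should push up the barrier counted from the reactant. The forecaster thought that a ring of this kind at a terminus would stabilise allylic character at the saddle point. It expected the two effects to cancel roughly, so that the barrier would stay in the usual range for such a shift.

B: And the geometry?

A: The forecaster pictured both partial bonds as stretched by the substituents, and it expected C7-C8 to be the longer of the two. The forecaster judged bond making and bond breaking to be comparably advanced, so it guessed a central saddle point.

B: Then the optimised structure. Is it a true saddle point, and how does the path run?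

A: It has a single imaginary frequency of 452i cm-1, and the path runs in one stage.

B: Take the new bond.

A: The saddle point has C7-C8 measuring 2.17 Å at the transition state. The forecast of 2.15 Å for C7-C8 is 0.02 Å shorter than the calculated value and counts as a hit.

B: And the bond in the middle of the chain?

A: From C2-C9 measuring 1.55 Å at the reactant end of the path the structure goes to C2-C9 measuring 2.26 Å at the transition state. On this distance, the forecast of 2.05 Å for C2-C9 is 0.21 Å shorter than the calculated value. The guess that C7-C8 would be the longer of the two partial bonds does not hold.

B: Lengths are one gauge. What do the bond orders give?

A: A convention comes with them: charges are IAO charges and bond orders are Wiberg bond orders in the IAO basis, at B3LYP-D3(BJ)/def2-SVP. By that gauge C7-C8 has covered 45% of the way to its product bond order at the transition state, and C2-C9 has covered 65% of the way to its product bond order. Bond breaking is thus further ahead of bond making than the forecaster guessed.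

B: The four bonds of the two allyl parts?

A: The structure shows C4-C2 with a bond order of 1.53 and C9-C5 with a bond order of 1.55. Beside them stand C7-C4 with a bond order of 1.38 and C5-C8 with a bond order of 1.34.

B: Where on the way from diene to product does that place the saddle point?

A: On average the two forming and breaking bonds stand at 55% of their change in bond order at the transition state. As to the position, the blind forecast that the transition state would be central holds: this is a central transition state.

B: Now the energies. Under which convention?

A: For these, what follows is free energy (low modes after Grimme, 1 M) at ωB97M-V/def2-TZVP on geometries from B3LYP-D3(BJ)/def2-SVP in the gas phase wherever nothing else is named, with each barrier counted from the reactant at its lowest located minimum. Between the two sides the calculation finds a reaction energy of 5.6 kcal/mol in free energy (low modes after Grimme, 1 M) between the separate, relaxed molecules of the two sides at ωB97M-V/def2-TZVP//B3LYP-D3(BJ)/def2-SVP in the gas phase.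

B: And the height of the climb?

A: The chair saddle point stands at a barrier in free energy (low modes after Grimme, 1 M) above the reactant at its lowest located minimum at ωB97M-V/def2-TZVP//B3LYP-D3(BJ)/def2-SVP in the gas phase that comes to 40.2 kcal/mol. The blind forecast of 33.0 kcal/mol for the barrier in free energy (low modes after Grimme, 1 M) above the reactant at its lowest located minimum at ωB97M-V/def2-TZVP//B3LYP-D3(BJ)/def2-SVP in the gas phase lies 7.2 kcal/mol under the calculated value.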